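What bonds have to be made and broken in `COC(=O)C[N+:7](=[CH2:9])[O-:4].CC/[CH:3]=[CH:2]/C>>CC[C@H:3]1[O:4][N:7](CC(=O)OC)[CH2:9][C@@H:2]1C`? Two bonds form, C9-C2 and O4-C3. C9-N7 drops to a single bond, and C2-C3 drops to a single bond. The step drawn here, read from left to right, is a 1,3-dipolar cycloaddition of a nitrone to an alkene.

Which atom sits where? C9 is the methylene end of the nitrone. It is bound to N7, which carries the positive formal charge and the side chain with the ester group. O4, the other neighbour of N7, carries the negative formal charge. On the alkene, C2 bears a methyl group and C3 an ethyl group. C9 therefore ends up on the carbon with the methyl group, O4 on the carbon with the ethyl group, and the product holds a five-membered ring of C3, O4, N7, C9 and C2.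

What does any energy for this step rest on? It rests on a saddle point, exo with methyl as the reference group, at which the reacting atoms form a ring of five atoms. That saddle point and the minima on both sides were optimised at B3LYP-D3(BJ)/def2-SVP in the gas phase. Every other level here is a single point on those geometries.

Two questions are open. How high is the barrier at the level of the geometry? And what number does each other level return for the very same structures?

The setting, unless another is named: electronic energy, B3LYP-D3(BJ)/def2-SVP, the gas phase, with a barrier measured from the separated molecules. The optimisation level itself returns a barrier that comes to 8.1 kcal/mol above the separated molecules, in electronic energy at B3LYP-D3(BJ)/def2-SVP in the gas phase. The next single point brings a barrier that comes to 9.6 kcal/mol above the separated molecules, in electronic energy at M06-2X/6-31G(d)//B3LYP-D3(BJ)/def2-SVP in the gas phase. A further one, on the same structures, yields a barrier that comes to 11.4 kcal/mol above the separated molecules, in electronic energy at PBE0-D3(BJ)/def2-TZVP//B3LYP-D3(BJ)/def2-SVP in the gas phase. The remaining one answers with a barrier that comes to 13.8 kcal/mol above the separated molecules, in electronic energy at ωB97M-V/def2-TZVP//B3LYP-D3(BJ)/def2-SVP in the gas phase.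

What of the other end of the path, where the ring stands finished? The optimisation level assigns a reaction energy of -35.9 kcal/mol between the separate, relaxed molecules of the two sides, in electronic energy at B3LYP-D3(BJ)/def2-SVP in the gas phase. The next single point brings a reaction energy of -45.8 kcal/mol between the separate, relaxed molecules of the two sides, in electronic energy at M06-2X/6-31G(d)//B3LYP-D3(BJ)/def2-SVP in the gas phase. A further one yields a reaction energy of -36.4 kcal/mol between the separate, relaxed molecules of the two sides, in electronic energy at PBE0-D3(BJ)/def2-TZVP//B3LYP-D3(BJ)/def2-SVP in the gas phase. The remaining one answers with a reaction energy of -38.4 kcal/mol between the separate, relaxed molecules of the two sides, in electronic energy at ωB97M-V/def2-TZVP//B3LYP-D3(BJ)/def2-SVP in the gas phase.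

A careful reader still wants each barrier set beside the one from the level of the geometry. How large is each shift, and in which direction? Set against B3LYP-D3(BJ)/def2-SVP, M06-2X/6-31G(d)//B3LYP-D3(BJ)/def2-SVP raises the barrier, counted from the separated molecules, by 1.5 kcal/mol; both barriers are in electronic energy in the gas phase. For the next level in the same order, set against B3LYP-D3(BJ)/def2-SVP, PBE0-D3(BJ)/def2-TZVP//B3LYP-D3(BJ)/def2-SVP raises the barrier, counted from the separated molecules, by 3.3 kcal/mol; both barriers are in electronic energy in the gas phase. That leaves the last of the three: set against B3LYP-D3(BJ)/def2-SVP, ωB97M-V/def2-TZVP//B3LYP-D3(BJ)/def2-SVP raises the barrier, counted from the separated molecules, by 5.7 kcal/mol; both barriers are in electronic energy in the gas phase.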